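What happens to the allyl group in this step, and how high is the barrier?

Let us begin with the drawing: `COC(=O)C[S@@:7](=O)[O:1][CH2:9][CH:8]=[CH2:3]>>COC(=O)C[S@:7](=O)([CH2:3][CH:8]=[CH2:9])=[O:1]`. On the left, S7 carries a doubly bonded oxygen, a methylene leading to the methyl ester, and O1. O1 links S7 to C9, the methylene end of the allyl group. C8 joins C9 to the terminal alkene carbon C3.

As drawn, from left to right, this step is a [2,3] rearrangement of an allyl sulfinate to an allyl sulfone.

One bond forms and one breaks: C3-S7 forms and C9-O1 breaks. On the way, C8-C9 rises to a double bond, C3-C8 drops to a single bond and O1-S7 rises to a double bond.

One convention for what comes: bond orders are Wiberg bond orders in the IAO basis and charges are IAO charges, at B3LYP-D3(BJ)/def2-SVP.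

Now think about what the structures suggest. The forecaster reasoned that two strong sulfur-oxygen bonds should make the sulfone far more stable than the sulfinate. It argued that the step would still have to break a full carbon-oxygen single bond while the new carbon-sulfur bond was only partly made. The forecaster argued that the ester-bearing methylene should make sulfur a somewhat poorer nucleophile and nudge the barrier upward a little. The forecaster expected the allyl fragment to stabilise cation-like character in a loosening C9-O1, so the breaking bond should be much further along than the forming one. The forecaster reasoned that large sulfur would form long bonds, so the forming contact should still be distant from its final length.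

Next comes the transition state, where the reacting atoms form a ring of five atoms. The optimised structure has 2.56 Å for C3-S7 and 2.07 Å for C9-O1 at the transition state. For scale, the two ends of the path supply a C9-O1 distance of 1.43 Å at the reactant end of the path and a C3-S7 distance of 1.84 Å at the product end of the path.

The blind forecast of 2.45 Å for C3-S7 at the transition state was 0.11 Å too short, which counts as a hit. As for the breaking bond, the forecast of 2.00 Å for C9-O1 was 0.07 Å too short, which counts as a hit.

How far has each bond come? C3-S7 stands at 27% of its change in bond order, and C9-O1 stands at 62% of its change in bond order. Along the path C9-O1 changes before C3-S7. The blind forecast that C9-O1 would be further along than C3-S7 at the transition state holds: at the transition state, C3-S7 is less advanced than C9-O1. The two forming and breaking bonds have made 45% of their change in bond order on average at the transition state, and this is a central transition state. Within the allyl unit, the saddle point carries a bond order of 1.42 for C8-C9 at the transition state and a bond order of 1.52 for C3-C8. The path has a single stage.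

Now the height of the climb. Barriers are counted from the reactant at its lowest located minimum; unless something else is named they are given in electronic energy, in the gas phase, at M06-2X/def2-TZVP//B3LYP-D3(BJ)/def2-SVP. For this step the calculation gives a 37.5 kcal/mol barrier in electronic energy above the reactant at its lowest located minimum at M06-2X/def2-TZVP//B3LYP-D3(BJ)/def2-SVP in the gas phase. The blind forecast of 29.0 kcal/mol for the barrier in electronic energy above the reactant at its lowest located minimum at M06-2X/def2-TZVP//B3LYP-D3(BJ)/def2-SVP in the gas phase was 8.5 kcal/mol too low.

Where does the step end? The calculation assigns it a -8.4 kcal/mol reaction energy in electronic energy between the separate, relaxed molecules of the two sides at M06-2X/def2-TZVP//B3LYP-D3(BJ)/def2-SVP in the gas phase.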